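Start with the drawing: `Fc1ccc([N:2]=[N+:6]=[N-:4])cc1.C/[CH:1]=[CH:5]/[N+](=O)[O-]>>C[C@H:1]1[N:4]=[N:6][N:2](c2ccc(F)cc2)[C@@H:5]1[N+](=O)[O-]`. What sits on the reacting atoms? N2 carries the aryl ring with its fluorine, N6 stands in the middle of the azide, and N4 is its bare end. On the alkene, C5 bears the nitro group and C1 bears the methyl group. Two bonds must form: N2-C5 and N4-C1. The product as drawn holds a five-membered ring of C1, C5, N2, N6 and N4.

As drawn, from left to right, this step is a 1,3-dipolar cycloaddition of an azide to an alkene.

What would you guess from these structures alone? The forecaster reasoned that the nitro group would draw electron density out of the alkene. The forecaster expected that this alkene and an aryl group able to donate would lower the barrier relative to an unactivated alkene. The forecaster thought that the fluorine would temper that donation slightly. The forecaster assumed that aryl azides were relatively unreactive dipoles. Two new sigma bonds should replace one pi bond of the alkene and one of the azide. The forecaster expected the azide's lost stabilisation and the nitro group's reduced conjugation to offset part of that gain.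

How high does the saddle point lie? Unless the sentence names something else, read every energy as electronic energy at ωB97M-V/def2-TZVP on geometries from B3LYP-D3(BJ)/def2-SVP in the gas phase and every barrier as measured from the separated molecules. The calculation gives a barrier of 18.7 kcal/mol at ωB97M-V/def2-TZVP//B3LYP-D3(BJ)/def2-SVP in the gas phase, in electronic energy, above the separated molecules. The blind forecast of 18.0 kcal/mol for the barrier in electronic energy above the separated molecules at ωB97M-V/def2-TZVP//B3LYP-D3(BJ)/def2-SVP in the gas phase came out 0.7 kcal/mol too low, which counts as a hit.

Can you stop at the bare electronic energy? Zero-point energy is the vibrational energy that a molecule keeps even at absolute zero. With it you reach a barrier of 19.8 kcal/mol at ωB97M-V/def2-TZVP//B3LYP-D3(BJ)/def2-SVP in the gas phase, in electronic energy with zero-point energy, above the separated molecules. Enthalpy comes next, with a barrier of 19.2 kcal/mol at ωB97M-V/def2-TZVP//B3LYP-D3(BJ)/def2-SVP in the gas phase, in enthalpy, above the separated molecules. Free energy brings a barrier of 32.8 kcal/mol at ωB97M-V/def2-TZVP//B3LYP-D3(BJ)/def2-SVP in the gas phase, in free energy (harmonic, 1 atm), above the separated molecules. Grimme's treatment of the low modes yields a barrier of 33.8 kcal/mol at ωB97M-V/def2-TZVP//B3LYP-D3(BJ)/def2-SVP in the gas phase, in free energy (low modes after Grimme, 1 atm), above the separated molecules. Now take the standard state: the harmonic route arrives at a barrier of 30.9 kcal/mol at ωB97M-V/def2-TZVP//B3LYP-D3(BJ)/def2-SVP in the gas phase, in free energy (harmonic, 1 M), above the separated molecules. The route through the low modes arrives at a barrier of 31.9 kcal/mol at ωB97M-V/def2-TZVP//B3LYP-D3(BJ)/def2-SVP in the gas phase, in free energy (low modes after Grimme, 1 M), above the separated molecules.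

Where does the step lead? The path ends with a -25.6 kcal/mol reaction energy at ωB97M-V/def2-TZVP//B3LYP-D3(BJ)/def2-SVP in the gas phase, in electronic energy, between the minima at the two ends of the path. You also meet a -20.2 kcal/mol reaction energy at B3LYP-D3(BJ)/def2-SVP in the gas phase, in electronic energy, between the minima at the two ends of the path. Next stands a -31.0 kcal/mol reaction energy at ωB97M-V/def2-TZVP//B3LYP-D3(BJ)/def2-SVP in the gas phase, in electronic energy, between the separate, relaxed molecules of the two sides. The blind forecast of -24.0 kcal/mol for the reaction energy in electronic energy between the separate, relaxed molecules of the two sides at ωB97M-V/def2-TZVP//B3LYP-D3(BJ)/def2-SVP in the gas phase came out 7.0 kcal/mol too high.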